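Student: If a paper quotes a barrier for this allyl vinyl ether rearrangement, how high is that barrier at the different levels of theory?

Tutor: Let us begin with the bonds. In `C1COC(/[CH:8]=[CH:9]\[O:2][CH2:4][CH:3]=[CH2:7])O1` the bond C8-C7 forms, and the bond O2-C4 breaks. Around these two, C9-O2 rises to a double bond and C4-C3 rises to a double bond, while C8-C9 drops to a single bond and C3-C7 drops to a single bond. What comes out is the aldehyde `C1COC([C@H:8]([CH2:7][CH:3]=[CH2:4])[CH:9]=[O:2])O1`, in which C8 now carries the allyl group, the aldehyde group and the dioxolane ring. The dioxolane ring takes no part in any of these changes.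

At the saddle point the reacting atoms form a ring of six atoms, and its shape is a boat. The saddle point and the minima on both sides of it were optimised at B3LYP-D3(BJ)/def2-SVP in the gas phase. Every other level named below is a single point on those geometries.

Two questions are open now. How high is the barrier at each level? And by how much does each level differ from the geometry's own?

Before any energy, a word on the convention: energies are given in electronic energy at B3LYP-D3(BJ)/def2-SVP in the gas phase, unless something else is named, and a barrier is counted from the reactant at its lowest located minimum.

As for the barriers, on the geometries optimised at B3LYP-D3(BJ)/def2-SVP, the saddle point's and those of the minima on both sides, the barrier in electronic energy above the reactant at its lowest located minimum in the gas phase comes to 27.2 kcal/mol at B3LYP-D3(BJ)/def2-SVP, 25.6 kcal/mol at B3LYP-D3(BJ)/6-31G(d), 35.5 kcal/mol at M06-2X/def2-TZVP, 31.2 kcal/mol at PBE0-D3(BJ)/def2-SVP, 33.6 kcal/mol at ωB97X-D/6-311+G(d,p) and 35.4 kcal/mol at ωB97X-D/def2-TZVP.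

Now the differences, one level after another, starting with the change of basis set alone: set against B3LYP-D3(BJ)/def2-SVP, B3LYP-D3(BJ)/6-31G(d)//B3LYP-D3(BJ)/def2-SVP lowers the barrier, counted from the reactant at its lowest located minimum, by 1.6 kcal/mol, both in electronic energy in the gas phase. Keeping the basis set of the geometry and changing the other part of the name, set against B3LYP-D3(BJ)/def2-SVP, PBE0-D3(BJ)/def2-SVP//B3LYP-D3(BJ)/def2-SVP raises the barrier, counted from the reactant at its lowest located minimum, by 4.0 kcal/mol, both in electronic energy in the gas phase. For the next level, set against B3LYP-D3(BJ)/def2-SVP, M06-2X/def2-TZVP//B3LYP-D3(BJ)/def2-SVP raises the barrier, counted from the reactant at its lowest located minimum, by 8.4 kcal/mol, both in electronic energy in the gas phase. Then come the two levels that share the last name on our list, and for one of them, set against B3LYP-D3(BJ)/def2-SVP, ωB97X-D/6-311+G(d,p)//B3LYP-D3(BJ)/def2-SVP raises the barrier, counted from the reactant at its lowest located minimum, by 6.4 kcal/mol, both in electronic energy in the gas phase. For the other, set against B3LYP-D3(BJ)/def2-SVP, ωB97X-D/def2-TZVP//B3LYP-D3(BJ)/def2-SVP raises the barrier, counted from the reactant at its lowest located minimum, by 8.2 kcal/mol, both in electronic energy in the gas phase.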